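Reading `C1COC([C:4]#[N+:8][S-:9])O1.CC(C)(C)[C:5]#[CH:2]>>CC(C)(C)[c:5]1[s:9][n:8][c:4](C2OCCO2)[cH:2]1`, the forecaster pictured a new ring closing across the triple bond. As drawn, from left to right, this step is a 1,3-dipolar cycloaddition of a nitrile sulfide to an alkyne. Partner A is `[S-:9][N+:8]#[C:4]C1OCCO1`, which bears C4, N8 and S9, and partner B is `[CH:2]#[C:5]C(C)(C)C`, which bears C2 and C5.

In partner A the chain runs from C4 through N8 to S9, with a triple bond drawn between C4 and N8, a positive charge on N8 and a negative charge on S9. C4 also carries the dioxolane ring. In partner B the triple bond joins C2 and C5. C5 carries the tert-butyl group and C2 carries one hydrogen. Two bonds must form: C4-C2 and S9-C5. That puts the tert-butyl group on the ring carbon next to sulfur and the dioxolane ring on the ring carbon next to nitrogen, with C2 between them.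

The forecaster reasoned that a nitrile sulfide was a soft dipole with high-lying orbitals and a small frontier gap. It reasoned that even an alkyne with no activating group should then react readily. The forecaster thought the acetal on C4 would pull mildly on the dipole's orbitals and help their interaction with the alkyl alkyne. The forecaster expected the closing of the product ring to release a great deal of energy. That release should push the transition state toward the reactant side, with both forming bonds still long. The forecaster argued that the two ends of the dipole were unequal. It reasoned that sulfur was large and soft and that its bond to carbon was long in the product. S9-C5 should therefore stay considerably longer than C4-C2 at the transition state. The forecaster concluded with a number for the barrier above the encounter complex and a length for each forming bond. It also judged that the transition state would lie early.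

Anyone planning to use this pair wants plain answers. How high is the climb, and how far have the new bonds got at the top of it?

Start with the frontier orbitals. In the calculation, partner A brings the HOMO of partner A at -6.0 eV at B3LYP-D3(BJ)/def2-SVP and the LUMO of partner A at -0.7 eV at B3LYP-D3(BJ)/def2-SVP. Partner B brings the HOMO of partner B at -7.3 eV at B3LYP-D3(BJ)/def2-SVP and the LUMO of partner B at 1.3 eV at B3LYP-D3(BJ)/def2-SVP. Across the pair, the gap from the HOMO of partner A to the LUMO of partner B at B3LYP-D3(BJ)/def2-SVP, 7.4 eV, is larger than the gap from the HOMO of partner B to the LUMO of partner A at B3LYP-D3(BJ)/def2-SVP, 6.6 eV.

Now to the energies. Unless something else is named, an energy here is an enthalpy at ωB97M-V/def2-TZVP on geometries from B3LYP-D3(BJ)/def2-SVP in the gas phase, and a barrier is counted from the complex of the two partners. This step comes with a reaction energy of -81.0 kcal/mol in enthalpy between the minima at the two ends of the path at ωB97M-V/def2-TZVP//B3LYP-D3(BJ)/def2-SVP in the gas phase. The path has a single stage. For the climb itself the calculation gives a barrier of 14.3 kcal/mol in enthalpy above the complex of the two partners at ωB97M-V/def2-TZVP//B3LYP-D3(BJ)/def2-SVP in the gas phase. The blind forecast of 15.5 kcal/mol for the barrier in enthalpy above the complex of the two partners at ωB97M-V/def2-TZVP//B3LYP-D3(BJ)/def2-SVP in the gas phase came out 1.2 kcal/mol too high, which counts as a hit.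

Next, the two forming bonds at the top of that climb. The optimised structure has C4-C2 measuring 2.19 Å at the transition state. The forecast of 2.25 Å for C4-C2 came out 0.06 Å too long, which counts as a hit. The sulfur end shows S9-C5 measuring 3.08 Å. The forecast of 2.55 Å for S9-C5 came out 0.53 Å too short. In the finished ring the same two bonds stand at C4-C2 measuring 1.43 Å at the product end of the path and S9-C5 measuring 1.74 Å.

Distances alone leave open how far the bonding has come. For that question, charges are IAO charges and bond orders are Wiberg bond orders in the IAO basis, at B3LYP-D3(BJ)/def2-SVP. The forming bonds carry a bond order of 0.27 for C4-C2 at the transition state and a bond order of 0.17 for S9-C5. The two multiple bonds of the partners stand at a bond order of 2.20 for C4-N8 and a bond order of 2.62 for C2-C5. The sulfur atom shows S9 with a charge of -0.10 e at the reactant end of the path and S9 with a charge of -0.03 e at the transition state. Across the pair the saddle point carries a net charge of -0.01 e on partner A at the transition state and a net charge of 0.01 e on partner B at the transition state. C4-C2 has made 21% of its change in bond order at the transition state, and S9-C5 has made 14% of its change in bond order. The two forming bonds have made 18% of their change in bond order on average. The blind forecast that the transition state would be early holds: the transition state is early.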